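A: The problem: `O[CH2:6][CH:7]=[N:5][CH:1]=[O+][CH2-:8]>>O[C@@H:6]1[CH2:7][N:5]=[CH:1]O[CH2:8]1`. How high is the barrier of this step, and how long are the three forming and breaking bonds at the transition state? For the convention, the level is B97-D3/def2-mSVP in the gas phase and the energies are given in electronic energy, unless something else is named; a barrier is counted from the reactant as the data set optimised it. The data set of Grambow, Pattanaik and Green gives the geometries and the energies at B97-D3/def2-mSVP; ours, on these geometries, are the bond orders, the charges and any energy named at B3LYP-D3(BJ)/def2-SVP; for the saddle point the set checked that the motion of the imaginary mode fits the bonds that change, and it reports no path followed down from it. The data set lists this step in the opposite direction: the side told here as the reactant is the one that it lists as the product, and the barrier told here is counted from the data set's own energies of the saddle point and of that side.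

B: Read the structures aloud, please. What is the reactant?

A: An open chain. C8 is a terminal methylene carbon drawn with a negative formal charge, next to an oxygen drawn with a positive one. That oxygen is double-bonded to C1, C1 is bonded to N5, N5 is double-bonded to C7, and C7 is bonded to C6. C6 carries the hydroxyl group and H6.

B: And the product?

A: A six-membered ring without formal charges. C6 is bonded to C8, so the chain has closed on itself. The former H6 sits on C7, which is a methylene carbon in the product. The double bond to nitrogen is drawn between N5 and C1.

B: So which bonds change?

A: C6-H6 breaks, C7-H6 forms, and C6-C8 forms as the ring bond. In the drawing N5-C7 and the bond from C1 to oxygen each drop to a single bond, and C1-N5 rises to a double bond.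

B: A hydrogen shift between neighbouring carbons and a ring closure in one step. What kind of transition state holds both?

A: The reacting atoms form a ring of seven atoms there. The open question is where H6 stands between its two carbons, and how close C8 is to C6.

B: Give me the geometry, then.

A: At the saddle point the calculation gives C6-H6 at 1.29 Å and C6-C8 at 2.29 Å and C7-H6 at 1.46 Å at the transition state. For reference, the calculation gives C6-H6 measuring 1.10 Å in the reactant as the data set optimised it, and the ring bond appears as C6-C8 measuring 1.53 Å in the product as the data set optimised it.

B: Lengths of different bond types are awkward to set side by side. What do bond orders say?

A: A word on definitions: the charges are IAO charges and the bond orders are of Wiberg's kind, in the IAO basis, at B3LYP-D3(BJ)/def2-SVP on the data set's geometries. On that scale, C6-H6 stands at 47% of its change in bond order at the transition state, and C6-C8 stands at 34% of its change in bond order. For the new bond to hydrogen, C7-H6 stands at 37% of its change in bond order.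

B: And the two new bonds against each other?

A: There the bond order of C6-C8 at the transition state, 0.34, and that of C7-H6, 0.35, are about the same.

B: Where does the whole saddle point sit between the two sides?

A: The calculation finds that on average the three forming and breaking bonds stand at 39% of their change in bond order at the transition state, and this is an early transition state.

B: Does the mode involve the hydrogen? What is its frequency?

A: The calculation gives a single imaginary frequency of 1267i cm-1.

B: Now the energy. The reactant is drawn with separated charges, the product with none. What lies between the two sides?

A: The calculation gives a reaction energy in electronic energy at B97-D3/def2-mSVP in the gas phase (between the two sides as the data set optimised them) that comes to -61.2 kcal/mol.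

B: And the climb itself?

A: The calculation gives a barrier of 42.3 kcal/mol in electronic energy at B97-D3/def2-mSVP in the gas phase (above the reactant as the data set optimised it).

B: The way back, opening the ring?

A: For that the calculation gives a reverse barrier in electronic energy at B97-D3/def2-mSVP in the gas phase (above the product as the data set optimised it) that comes to 103.5 kcal/mol.

Answer: a barrier of 42.3 kcal/mol in electronic energy at B97-D3/def2-mSVP in the gas phase (above the reactant as the data set optimised it); C6-H6 at 1.29 Å and C6-C8 at 2.29 Å and C7-H6 at 1.46 Å at the transition state.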